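Let us put the step on the board and read it from left to right: `COC[N:6]=[N+:5]=[N-:1].c1coc([C:7]#[CH:9])n1>>COC[n:6]1[n:5][n:1][c:7](-c2ncco2)[cH:9]1`. Two bonds have to be made, N6-C9 and N1-C7, and the drawing shows no bond that has to be broken outright.

The step drawn here, read from left to right, is a 1,3-dipolar cycloaddition of an azide to an alkyne.

Let us read the two partners one at a time. In `COC[N:6]=[N+:5]=[N-:1]` the three nitrogens stand in a chain. N6 carries the methoxymethyl group and is joined to N5, N5 holds the formal plus charge and is joined to N1, and N1 holds the formal minus charge at the open end of the chain. In `c1coc([C:7]#[CH:9])n1` the triple bond is C9-C7. C9 is the terminal carbon with its hydrogen, and C7 is the carbon that bears the oxazole ring.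

Now we join the ends on the board. N6 goes to C9 and N1 goes to C7, so a ring closes, and it holds N6, N5, N1, C7 and C9. On the right stands `COC[n:6]1[n:5][n:1][c:7](-c2ncco2)[cH:9]1`, with the methoxymethyl group on N6, the oxazole ring on C7 and the hydrogen still on C9. N6-N5, N5-N1 and C9-C7 all remain as links inside that ring.

The drawing leaves two things open for us: where the top of the climb lies, and how high it stands. We fix our terms at this point: energies are given in electronic energy at B3LYP-D3(BJ)/def2-SVP in the gas phase, unless something else is named, and a barrier is counted from the complex of the two partners. In the same way, bond orders are Wiberg bond orders in the IAO basis.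

The path runs in one stage.

Where does the transition state lie? The transition state comes at 31% of the stretch of the path in which the bonds change. Now we look at the two bonds we are making, N6-C9 and N1-C7: at 31% of the stretch of the path in which the bonds change the electronic energy at B3LYP-D3(BJ)/def2-SVP in the gas phase is 19.3 kcal/mol above the complex of the two partners, with N6-C9 at 2.12 Å (bond order 0.31), N1-C7 at 2.30 Å (0.25).

How far have the bond changes come at this point? Judged by how far the bond changes have come at the transition state, 22% on average (under 40% early, over 60% late), the transition state is early; the per cent of the stretch says where it lies on the way, which is another measure.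

How high does the transition state stand? In the calculation the climb comes out as a 19.3 kcal/mol barrier in electronic energy above the complex of the two partners at B3LYP-D3(BJ)/def2-SVP in the gas phase, beside a 22.4 kcal/mol barrier in electronic energy above the complex of the two partners at ωB97M-V/def2-TZVP//B3LYP-D3(BJ)/def2-SVP in the gas phase.

Going on along the path, we look again at N6-C9 and N1-C7, the two links that close the ring: at 99% of the stretch of the path in which the bonds change the electronic energy at B3LYP-D3(BJ)/def2-SVP in the gas phase is 52.4 kcal/mol below the complex of the two partners, with N6-C9 at 1.41 Å (bond order 1.22), N1-C7 at 1.43 Å (1.22).

The point at 99% of that stretch is not the path's end: its energy stands 17.0 kcal/mol above the minimum at the product end of the path. The calculation gives a -69.4 kcal/mol reaction energy in electronic energy between the minima at the two ends of the path at B3LYP-D3(BJ)/def2-SVP in the gas phase.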